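`C[N:1](C)Cc1ccccc1Cl.C#C[CH2:6][Br:9]`

Start with what you can see on the drawing. N1 carries two methyl groups and a benzyl arm, and the ring of that arm has a chlorine on the carbon next to the point of attachment. C6 is a methylene carbon with Br9 on one side and an alkyne on the other. Here is the step: `C[N:1](C)Cc1ccccc1Cl.C#C[CH2:6][Br:9]>>C#C[CH2:6][N+:1](C)(C)Cc1ccccc1Cl.[Br-:9]`.

The step drawn here, read from left to right, is a Menshutkin reaction (an amine with an alkyl halide).

What has to change? N1-C6 forms and C6-Br9 breaks. The left side holds two neutral molecules, while the right side holds a cation with a formal positive charge on N1 and a free bromide.

What would you forecast from these structures alone? The forecaster reasoned that the chlorine-bearing benzyl arm would make the amine somewhat less nucleophilic than a simple trialkylamine. It expected the primary carbon beside the triple bond to be an easy site of attack. The triple bond should stabilise the partial positive charge at C6. Bromide should leave readily, and the polar medium should support the charge separation along the path. The forecaster concluded that this activation should bring the barrier below that of an unactivated alkyl bromide.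

The same forecaster turned next to the end of the path. It reasoned that a strong carbon-nitrogen bond would replace a weaker carbon-bromine bond. It also expected the two ions to be well solvated. Against that it set the cost of creating separated charges and losing the lone pair on the amine. The forecaster concluded that the reaction should release energy.

Now for the calculation, and first the convention: unless something else is named, an energy here is an electronic energy at ωB97M-V/def2-TZVP on geometries from B3LYP-D3(BJ)/ma-def2-SVP (with p functions on hydrogen) in a conductor-like polarizable continuum model of acetonitrile, and a barrier is counted from the separated molecules; the geometries were optimised in that medium too.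

How high is the saddle point? The calculation finds a barrier in electronic energy above the separated molecules at ωB97M-V/def2-TZVP//B3LYP-D3(BJ)/ma-def2-SVP (with p functions on hydrogen) in a conductor-like polarizable continuum model of acetonitrile that comes to 10.2 kcal/mol.

As to the height of that climb, the blind forecast of 21.0 kcal/mol for the barrier in electronic energy above the separated molecules at ωB97M-V/def2-TZVP//B3LYP-D3(BJ)/ma-def2-SVP (with p functions on hydrogen) in a conductor-like polarizable continuum model of acetonitrile came out 10.8 kcal/mol too high.

But which energy do you want to quote? Zero-point energy is the vibrational energy that a molecule keeps even in its lowest state. With that term included, the saddle point has a barrier in electronic energy with zero-point energy above the separated molecules at ωB97M-V/def2-TZVP//B3LYP-D3(BJ)/ma-def2-SVP (with p functions on hydrogen) in a conductor-like polarizable continuum model of acetonitrile that comes to 11.4 kcal/mol. Enthalpy is the next kind, and here the step shows a barrier in enthalpy above the separated molecules at ωB97M-V/def2-TZVP//B3LYP-D3(BJ)/ma-def2-SVP (with p functions on hydrogen) in a conductor-like polarizable continuum model of acetonitrile that comes to 11.4 kcal/mol. Then comes free energy, with a barrier in free energy (harmonic, 1 atm) above the separated molecules at ωB97M-V/def2-TZVP//B3LYP-D3(BJ)/ma-def2-SVP (with p functions on hydrogen) in a conductor-like polarizable continuum model of acetonitrile that comes to 23.3 kcal/mol. Treat the low modes separately and you meet a barrier in free energy (low modes after Grimme, 1 atm) above the separated molecules at ωB97M-V/def2-TZVP//B3LYP-D3(BJ)/ma-def2-SVP (with p functions on hydrogen) in a conductor-like polarizable continuum model of acetonitrile that comes to 24.5 kcal/mol. Now switch the standard state, and the harmonic count gives a barrier in free energy (harmonic, 1 M) above the separated molecules at ωB97M-V/def2-TZVP//B3LYP-D3(BJ)/ma-def2-SVP (with p functions on hydrogen) in a conductor-like polarizable continuum model of acetonitrile that comes to 21.5 kcal/mol. The low-mode count there gives a barrier in free energy (low modes after Grimme, 1 M) above the separated molecules at ωB97M-V/def2-TZVP//B3LYP-D3(BJ)/ma-def2-SVP (with p functions on hydrogen) in a conductor-like polarizable continuum model of acetonitrile that comes to 22.6 kcal/mol.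

Where does the count begin? Every barrier so far stood on the separated molecules. The other zero is the complex that the two molecules form on meeting. That zero gives the saddle point a barrier in electronic energy above the complex of the two partners at ωB97M-V/def2-TZVP//B3LYP-D3(BJ)/ma-def2-SVP (with p functions on hydrogen) in a conductor-like polarizable continuum model of acetonitrile that comes to 12.3 kcal/mol. The free-energy count from there has a barrier in free energy (harmonic, 1 atm) above the complex of the two partners at ωB97M-V/def2-TZVP//B3LYP-D3(BJ)/ma-def2-SVP (with p functions on hydrogen) in a conductor-like polarizable continuum model of acetonitrile that comes to 15.0 kcal/mol. With the low modes treated separately, the same zero carries a barrier in free energy (low modes after Grimme, 1 atm) above the complex of the two partners at ωB97M-V/def2-TZVP//B3LYP-D3(BJ)/ma-def2-SVP (with p functions on hydrogen) in a conductor-like polarizable continuum model of acetonitrile that comes to 13.9 kcal/mol. Its partner in the other standard state is a barrier in free energy (low modes after Grimme, 1 M) above the complex of the two partners at ωB97M-V/def2-TZVP//B3LYP-D3(BJ)/ma-def2-SVP (with p functions on hydrogen) in a conductor-like polarizable continuum model of acetonitrile that comes to 13.9 kcal/mol.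

Where does the step lead? The path ends on a reaction energy in electronic energy between the minima at the two ends of the path at ωB97M-V/def2-TZVP//B3LYP-D3(BJ)/ma-def2-SVP (with p functions on hydrogen) in a conductor-like polarizable continuum model of acetonitrile that comes to -26.9 kcal/mol. Its companion figure is a reaction energy in electronic energy between the minima at the two ends of the path at B3LYP-D3(BJ)/ma-def2-SVP (with p functions on hydrogen) in a conductor-like polarizable continuum model of acetonitrile that comes to -27.4 kcal/mol. Next stands a reaction energy in electronic energy between the separate, relaxed molecules of the two sides at ωB97M-V/def2-TZVP//B3LYP-D3(BJ)/ma-def2-SVP (with p functions on hydrogen) in a conductor-like polarizable continuum model of acetonitrile that comes to -22.4 kcal/mol.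

The blind forecast of -10.0 kcal/mol for the reaction energy in electronic energy between the separate, relaxed molecules of the two sides at ωB97M-V/def2-TZVP//B3LYP-D3(BJ)/ma-def2-SVP (with p functions on hydrogen) in a conductor-like polarizable continuum model of acetonitrile came out 12.4 kcal/mol too high.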